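How does the ketene `C[CH:1]=[C:8]=O` add across the carbonyl group of the aldehyde `CC[CH:2]=[O:3]` to give `CC[C@H]1OC(=O)[C@H]1C`, and where on its path does the transition state lie?

In the ketene, C1 bears a methyl group and one hydrogen and is doubly bonded to C8, which bears the terminal oxygen. In the aldehyde, C2 bears an ethyl group and one hydrogen and is doubly bonded to O3. The product is drawn with a ring of four atoms, a lactone. In it the methyl group stays on C1, the ethyl group stays on C2, and C8 keeps its terminal oxygen as the carbonyl of the ring. Two new bonds form, C1-C2 and C8-O3. C1-C8 drops to a single bond and C2-O3 drops to a single bond.

From these structures one would expect C8 to be strongly electrophilic from its place between a carbon-carbon double bond and a carbonyl oxygen. The lone pairs of O3 should make it the natural nucleophile. C1 should be the nucleophilic end of the ketene and C2 the electrophilic carbon of the aldehyde. The forecaster reasoned that the two new bonds would therefore have opposite polarities. The forecaster argued that O3 could reach C8 without disrupting the conjugation of the ketene. It reasoned that the C8-O3 contact would develop first. The forecaster expected C1-C2 to begin closing only once negative charge had gathered on C1 and positive charge on C2. The forecaster pictured a path in two stages through a single transition state, with the two bond formations staggered in time. The forecaster judged that the transition state would lie central in overall progress. The forecaster reasoned that the barrier should suffer from the absence of a Lewis acid to polarise the carbonyl.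

The path can now be followed from the reactant end to the product end. Energies are given in electronic energy at B3LYP-D3(BJ)/def2-SVP in the gas phase, unless something else is named, and a barrier is counted from the complex of the two partners. Throughout, the bond orders are of Wiberg's kind, in the IAO basis. The distances to watch are those of the two contacts that become new bonds: 3% into the stretch of the path in which the bonds change, the electronic energy at B3LYP-D3(BJ)/def2-SVP in the gas phase stands at 13.6 kcal/mol above the complex of the two partners; C1-C2 is 2.62 Å long (bond order 0.05), C8-O3 is 2.22 Å long (0.08).

Where does the transition state lie? The transition state comes at 31% of the stretch of the path in which the bonds change. The blind forecast that the transition state would be central does not hold: judged by how far the bond changes have come, the transition state is early.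

How high does the path reach there? The calculation finds a barrier in electronic energy above the complex of the two partners at B3LYP-D3(BJ)/def2-SVP in the gas phase that comes to 24.3 kcal/mol. Beside it stands a barrier in electronic energy above the complex of the two partners at ωB97M-V/def2-TZVP//B3LYP-D3(BJ)/def2-SVP in the gas phase that comes to 26.3 kcal/mol. On the height of the climb, the blind forecast of 33.0 kcal/mol for the barrier in electronic energy above the complex of the two partners at B3LYP-D3(BJ)/def2-SVP in the gas phase was 8.7 kcal/mol too high.

Do the bonds change together or one after the other? The measure to use is the progress of each bond along the stretch. C8-O3 reaches half of its change at 36% of the stretch of the path in which the bonds change, and C1-C2 reaches half of its change at 43% of that stretch. The blind forecast that C8-O3 would change before C1-C2 along the path has the numbers leaning in its favour: they put C8-O3 ahead, though not by enough on every measure for a firm call. As for the shape of the whole path, the forecast that the path would run in two stages does not hold: the path runs in one stage.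

That leaves the product end of the stretch, with the same two bonds to read once more. 97% into the stretch of the path in which the bonds change, the electronic energy at B3LYP-D3(BJ)/def2-SVP in the gas phase stands at 10.8 kcal/mol below the complex of the two partners; C1-C2 is 1.61 Å long (bond order 0.93), C8-O3 is 1.38 Å long (0.99).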